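`C[OH:9].[H]/[N:8]=[C:5](\C)[NH:2][N:3]=C`

Look at the two molecules with me, and begin where the forecaster began. The forecaster pictured a single cyclic exchange in which bonding would flow around a ring of six atoms: H9, O9, N3, N2, C5 and N8. Here is the reaction with its labels: `C[OH:9].[H]/[N:8]=[C:5](\C)[NH:2][N:3]=C>>[H]/[N:2]=[C:5](\C)[NH2:8].C=[N:3][O:9]C`. To fix the names, partner A is `C[OH:9]`, which bears H9 and O9, and partner B is `[H]/[N:8]=[C:5](\C)[NH:2][N:3]=C`, which bears N2, N3, C5 and N8.

What has to happen, read off the drawing alone? O9-H9 breaks and N8-H9 forms. O9-N3 forms and N3-N2 breaks.

How high did the forecaster think the climb would be? The forecaster reasoned that an alcohol oxygen should attack a doubly bonded nitrogen only reluctantly. It reasoned that the proton would have to move along with the heavy atoms, and that no acid or base would be at hand to separate the events. The forecaster concluded that the cost should come from a weak, partly formed bond between oxygen and nitrogen beside a nitrogen-nitrogen bond that it expected to be already stretched.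

Where would the proton be at the top? The forecaster expected it roughly midway between O9 and N8. It thought the proton should lean toward the nitrogen, because to the forecaster the amidine nitrogen was the stronger base. The new bond from O9 to N3 was expected to be still long. With the proton near the middle and the heavy-atom bonds partly made and partly broken, the forecaster judged that the transition state would be central.

Now to the calculation, geometry before energy. You ask where the proton sits at the saddle point. The optimised structure has N8-H9 at 1.06 Å at the transition state, set against N8-H9 at 1.02 Å at the product end of the path. The blind forecast of 1.25 Å for N8-H9 at the transition state came out 0.19 Å too long. On the other side of the same proton, the calculation finds O9-H9 at 1.60 Å, and the bond started as O9-H9 at 0.98 Å at the reactant end of the path.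

What about the heavy atoms? The oxygen approaches N3 to give O9-N3 at 1.86 Å at the transition state, with O9-N3 at 1.40 Å at the product end of the path as the goal. For that distance, the blind forecast of 1.85 Å for O9-N3 at the transition state came out 0.01 Å too short, which counts as a hit. The two nitrogen atoms stand with N3-N2 at 1.83 Å, set beside N3-N2 at 1.36 Å at the reactant end of the path.

Lengths tell you where atoms are; how far has the bonding itself moved? A word on definitions: charges are IAO charges and bond orders are Wiberg bond orders in the IAO basis, at B3LYP-D3(BJ)/def2-SVP. For the proton transfer, N8-H9 stands at 84% of its change in bond order at the transition state, and O9-H9 stands at 84% of its change in bond order. For the heavy-atom pair, O9-N3 stands at 51% of its change in bond order, and N3-N2 stands at 50% of its change in bond order. Over the whole set, the four forming and breaking bonds have made 67% of their change in bond order on average. As to the character of the saddle point, the blind forecast that the transition state would be central does not hold: this is a late transition state.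

That leaves the energy. You need the convention once: unless something else is named, an energy here is an electronic energy at ωB97M-V/def2-TZVP on geometries from B3LYP-D3(BJ)/def2-SVP in the gas phase, and a barrier is counted from the complex of the two partners. What does it cost to bring both molecules into the shape of the ring? In the calculation, the 80.1 kcal/mol of electronic energy to distort partner A, the 68.2 kcal/mol of electronic energy to distort partner B and the electronic interaction energy of -86.8 kcal/mol between them add up to the barrier of 61.5 kcal/mol in electronic energy above the separated molecules at B3LYP-D3(BJ)/def2-SVP in the gas phase. From the complex, the step has a barrier in electronic energy above the complex of the two partners at ωB97M-V/def2-TZVP//B3LYP-D3(BJ)/def2-SVP in the gas phase that comes to 78.2 kcal/mol. And how did the estimate stand against it? The blind forecast of 45.0 kcal/mol for the barrier in electronic energy above the complex of the two partners at ωB97M-V/def2-TZVP//B3LYP-D3(BJ)/def2-SVP in the gas phase came out 33.2 kcal/mol too low.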